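The bond that breaks in `COC(OC)[C@@:5]1(C)[C:2](=O)[CH:4]=[C:8]1C>>COC(OC)/[C:5](C)=[C:8](\C)[CH:4]=[C:2]=O` is C2-C5, and no new pair of atoms gets joined. Around it the drawing rearranges: C2-C4 rises to a double bond, C8-C5 rises to a double bond, and C4-C8 drops to a single bond. On the left the four-membered ring holds C2, C4, C8 and C5. C2 is the carbonyl carbon, C8 carries a methyl group, and C5 carries a methyl group and the dimethoxymethyl group. On the right the ring is gone, and C2 ends an open chain, double-bonded to both C4 and its oxygen. The step drawn here, read from left to right, is an electrocyclic ring opening of a cyclobutenone to a vinylketene.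

Note to self on where the structures come from: the saddle point and the minima on both sides were optimised at B3LYP-D3(BJ)/def2-SVP, and every other level below is a single point on those geometries. Two questions to carry along. How high is the barrier at the geometry's own level? How far does the number differ at each of the others? The setting, unless another is named: electronic energy, B3LYP-D3(BJ)/def2-SVP, the gas phase, with a barrier measured from the reactant at its lowest located minimum.

Start with the geometry's own level. The ring opening costs a 30.4 kcal/mol barrier at B3LYP-D3(BJ)/def2-SVP in the gas phase, in electronic energy, above the reactant at its lowest located minimum. Between the two ends of the step lies a 3.9 kcal/mol reaction energy at B3LYP-D3(BJ)/def2-SVP in the gas phase, in electronic energy, between the reactant and the product, each at its lowest located minimum.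

Now the same geometries, one level at a time. Next on my list is a level with the same basis set as the geometry's level. On the same geometries the calculation gives a 31.7 kcal/mol barrier at B3LYP/def2-SVP//B3LYP-D3(BJ)/def2-SVP in the gas phase, in electronic energy, above the reactant at its lowest located minimum. Alongside it stands a 4.0 kcal/mol reaction energy at B3LYP/def2-SVP//B3LYP-D3(BJ)/def2-SVP in the gas phase, in electronic energy, between the reactant and the product, each at its lowest located minimum. From B3LYP-D3(BJ)/def2-SVP to B3LYP/def2-SVP//B3LYP-D3(BJ)/def2-SVP the barrier, counted from the reactant at its lowest located minimum, rises by 1.3 kcal/mol; both barriers are in electronic energy in the gas phase.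

What comes from a change of basis set alone? The answer is a 29.9 kcal/mol barrier at B3LYP-D3(BJ)/6-31G(d)//B3LYP-D3(BJ)/def2-SVP in the gas phase, in electronic energy, above the reactant at its lowest located minimum, with a 4.1 kcal/mol reaction energy at B3LYP-D3(BJ)/6-31G(d)//B3LYP-D3(BJ)/def2-SVP in the gas phase, in electronic energy, between the reactant and the product, each at its lowest located minimum. From B3LYP-D3(BJ)/def2-SVP to B3LYP-D3(BJ)/6-31G(d)//B3LYP-D3(BJ)/def2-SVP the barrier, counted from the reactant at its lowest located minimum, moves by 0.5 kcal/mol: the two values count as about the same; both barriers are in electronic energy in the gas phase.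

Then a new functional in two basis sets. The step now comes out with a 32.8 kcal/mol barrier at M06-2X/6-31G(d)//B3LYP-D3(BJ)/def2-SVP in the gas phase, in electronic energy, above the reactant at its lowest located minimum. Its partner is a 4.8 kcal/mol reaction energy at M06-2X/6-31G(d)//B3LYP-D3(BJ)/def2-SVP in the gas phase, in electronic energy, between the reactant and the product, each at its lowest located minimum. From B3LYP-D3(BJ)/def2-SVP to M06-2X/6-31G(d)//B3LYP-D3(BJ)/def2-SVP the barrier, counted from the reactant at its lowest located minimum, rises by 2.4 kcal/mol; both barriers are in electronic energy in the gas phase. The second basis set brings a 32.0 kcal/mol barrier at M06-2X/6-311+G(d,p)//B3LYP-D3(BJ)/def2-SVP in the gas phase, in electronic energy, above the reactant at its lowest located minimum, next to a 3.1 kcal/mol reaction energy at M06-2X/6-311+G(d,p)//B3LYP-D3(BJ)/def2-SVP in the gas phase, in electronic energy, between the reactant and the product, each at its lowest located minimum. From B3LYP-D3(BJ)/def2-SVP to M06-2X/6-311+G(d,p)//B3LYP-D3(BJ)/def2-SVP the barrier, counted from the reactant at its lowest located minimum, rises by 1.6 kcal/mol; both barriers are in electronic energy in the gas phase.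

Last on the list comes a pairing where functional and basis set are both new to these notes. The ring opening here costs a 32.9 kcal/mol barrier at ωB97M-V/def2-TZVP//B3LYP-D3(BJ)/def2-SVP in the gas phase, in electronic energy, above the reactant at its lowest located minimum. Beside it goes a 4.9 kcal/mol reaction energy at ωB97M-V/def2-TZVP//B3LYP-D3(BJ)/def2-SVP in the gas phase, in electronic energy, between the reactant and the product, each at its lowest located minimum. From B3LYP-D3(BJ)/def2-SVP to ωB97M-V/def2-TZVP//B3LYP-D3(BJ)/def2-SVP the barrier, counted from the reactant at its lowest located minimum, rises by 2.5 kcal/mol; both barriers are in electronic energy in the gas phase.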